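`C[C:3]#[N+:6][CH-:5]/[C:2](C)=[C:4](/c1ccco1)[CH3:10]`

A: Look at the group on C4 in the two reactions as drawn: `C[C:3]#[N+:6][CH-:5]/[C:2](C)=[C:4](/c1ccco1)[CH3:10]>>C/[CH:3]=[N:6]/[CH:5]=[C:2](/C)[C:4](c1ccco1)=[CH2:10]` for the 2-furyl member and `C[C:3]#[N+:6][CH-:5]/[C:2](C)=[C:4](/Cl)[CH3:10]>>C/[CH:3]=[N:6]/[CH:5]=[C:2](/C)[C:4](Cl)=[CH2:10]` for the chloro member. C4 carries the furan ring in one and a chlorine atom in the other, and its methyl carbon, C10, is the same in both.

B: Which bonds change at the hydrogen?

A: H10-C10 breaks and H10-C3 forms. The two carbons are not bonded to each other: the chain runs from C10 through C4, C2, C5 and N6 to C3.

B: Where does that leave the group?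

A: On C4, next to C10, the atom that loses H10. From C3, the atom that gains H10, it stands at the other end of the chain.

B: Two questions, then. Does this one change touch the barrier? And does it alter the transition state at either of the two bonds to H10?

A: Barrier by barrier, then. What follows is electronic energy at ωB97M-V/def2-TZVP on geometries from B3LYP-D3(BJ)/def2-SVP in the gas phase, with each barrier counted from the minimum at the reactant end of the path, wherever nothing else is named. The chloro member has a barrier of 13.4 kcal/mol in electronic energy above the minimum at the reactant end of the path at ωB97M-V/def2-TZVP//B3LYP-D3(BJ)/def2-SVP in the gas phase for the chloro member. The 2-furyl member has a barrier of 12.4 kcal/mol in electronic energy above the minimum at the reactant end of the path at ωB97M-V/def2-TZVP//B3LYP-D3(BJ)/def2-SVP in the gas phase for the 2-furyl member. Put directly, the barrier in electronic energy above the minimum at the reactant end of the path at ωB97M-V/def2-TZVP//B3LYP-D3(BJ)/def2-SVP in the gas phase of the 2-furyl member lies 1.1 kcal/mol below that of the chloro member.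

B: Now the transition states. Take the bond next to the group, H10-C10, and then H10-C3. How long are they?

A: H10-C10 at the transition state of the chloro member, 1.30 Å, is shorter than H10-C3, 1.44 Å. For the other member, H10-C10 at the transition state of the 2-furyl member, 1.29 Å, is shorter than H10-C3, 1.44 Å.

B: And how far has each bond come?

A: By bond order is meant the Wiberg bond order in the IAO basis, at B3LYP-D3(BJ)/def2-SVP. On that count, at the transition state of the chloro member, H10-C10 and H10-C3 are about equally far along. Turning to the furan ring, at the transition state of the 2-furyl member, H10-C10 and H10-C3 are about equally far along.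

B: Set side by side?

A: The two members are about the same in the H10-C3 distance, the H10-C10 distance, the share of its change in bond order that H10-C3 has made and the share of its change in bond order that H10-C10 has made, all at the transition state.

B: Where on the path does the saddle point stand?

A: The transition state is central in both members.

B: And where does the step end?

A: As drawn, C10-C4 rises to a double bond, C2-C5 rises to a double bond, C3-N6 drops from a triple to a double bond and C4-C2 drops to a single bond, with the varied group still on C4. In energy, the reaction energy in electronic energy between the minima at the two ends of the path at ωB97M-V/def2-TZVP//B3LYP-D3(BJ)/def2-SVP in the gas phase for the chloro member, -23.2 kcal/mol, is higher than that for the 2-furyl member, -27.1 kcal/mol.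

B: What do the barriers look like with the method used for the geometries?

A: The chloro member has a barrier of 10.0 kcal/mol in electronic energy above the minimum at the reactant end of the path at B3LYP-D3(BJ)/def2-SVP in the gas phase for the chloro member. The 2-furyl member has a barrier of 9.5 kcal/mol in electronic energy above the minimum at the reactant end of the path at B3LYP-D3(BJ)/def2-SVP in the gas phase for the 2-furyl member.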